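`CO[B-:8](OC)([O:7][OH:9])[CH:5](F)F`

What sits on the reacting atoms? As drawn, B8 carries a negative formal charge and four groups: two methoxy groups, the oxygen O7 and the difluoromethyl carbon C5. C5 bears two fluorines and one hydrogen. O7 is bonded to O9, and O9 carries a hydrogen. The reaction as drawn is `CO[B-:8](OC)([O:7][OH:9])[CH:5](F)F>>CO[B-:8](OC)([O:7][CH:5](F)F)[OH:9]`. As drawn, from left to right, this step is a 1,2-shift of a carbon group from boron to oxygen in the hydroperoxide adduct of a boronic ester or a borane, the kind of step met in its oxidation.

Which bonds must change? Two bonds form, C5-O7 and B8-O9, and two break, C5-B8 and O7-O9. The drawing says which bonds change, but it gives no energy. What can be inferred from the structures alone?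

The forecaster pictured C5 sliding onto O7 while the weak O7-O9 bond would break and boron would capture O9. The forecaster reasoned that the two fluorines would pull electron density from C5. It thought that this would make C5 a poor donor toward O7. A simple alkyl group should migrate more readily, and the barrier here should stand clearly above what such a group would need. For the energy of the whole step, the forecaster reasoned that a weak oxygen-oxygen bond and a boron-carbon bond would be traded for a strong carbon-oxygen bond and a very strong boron-oxygen bond. It also thought that the negative charge would be better distributed on a boron surrounded by four oxygens. A strongly downhill step should result from that trade.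

Two quantities now have to be established: the height of the saddle point and the energy of the product. What are the terms of the count? Barriers are counted from the reactant at its lowest located minimum; unless something else is named they are given in electronic energy, in a conductor-like polarizable continuum model of water, at ωB97M-V/def2-TZVP//B3LYP-D3(BJ)/ma-def2-SVP (with p functions on hydrogen); the geometries were optimised in that medium too.

How high is the saddle point, then? The calculation arrives at a barrier in electronic energy above the reactant at its lowest located minimum at ωB97M-V/def2-TZVP//B3LYP-D3(BJ)/ma-def2-SVP (with p functions on hydrogen) in a conductor-like polarizable continuum model of water that comes to 36.3 kcal/mol. The blind forecast of 22.0 kcal/mol for the barrier in electronic energy above the reactant at its lowest located minimum at ωB97M-V/def2-TZVP//B3LYP-D3(BJ)/ma-def2-SVP (with p functions on hydrogen) in a conductor-like polarizable continuum model of water was 14.3 kcal/mol too low.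

A sceptic should next ask how much of that height belongs to the chosen method. On the geometries optimised at B3LYP-D3(BJ)/ma-def2-SVP (with p functions on hydrogen), the saddle point's and those of the minima on both sides, the barrier in electronic energy above the reactant at its lowest located minimum in a conductor-like polarizable continuum model of water comes to 25.7 kcal/mol at B3LYP-D3(BJ)/ma-def2-SVP (with p functions on hydrogen), 24.4 kcal/mol at B3LYP-D3(BJ)/def2-TZVP, 38.1 kcal/mol at M06-2X/def2-TZVP, 33.8 kcal/mol at ωB97X-D/def2-TZVP and 36.3 kcal/mol at ωB97M-V/def2-TZVP.

Where does the step lead, and what does it release on the way? The path has a -100.8 kcal/mol reaction energy in electronic energy between the minima at the two ends of the path at ωB97M-V/def2-TZVP//B3LYP-D3(BJ)/ma-def2-SVP (with p functions on hydrogen) in a conductor-like polarizable continuum model of water. The same path also has a -99.6 kcal/mol reaction energy in electronic energy between the minima at the two ends of the path at B3LYP-D3(BJ)/ma-def2-SVP (with p functions on hydrogen) in a conductor-like polarizable continuum model of water. The step also has a -100.9 kcal/mol reaction energy in electronic energy between the separate, relaxed molecules of the two sides at ωB97M-V/def2-TZVP//B3LYP-D3(BJ)/ma-def2-SVP (with p functions on hydrogen) in a conductor-like polarizable continuum model of water. The blind forecast of -60.0 kcal/mol for the reaction energy in electronic energy between the separate, relaxed molecules of the two sides at ωB97M-V/def2-TZVP//B3LYP-D3(BJ)/ma-def2-SVP (with p functions on hydrogen) in a conductor-like polarizable continuum model of water was 40.9 kcal/mol too high.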